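`O=[N+]([O-])c1cccc([C@H:2]2[CH:7]=[CH:4][CH2:6][S@@:8](=O)[O:9]2)c1>>O=[N+]([O-])c1cccc(/[CH:2]=[CH:7]/[CH:4]=[CH2:6])c1.O=[S:8]=[O:9]`

`C[C@H:2]1[CH:7]=[CH:4][CH2:6][S@@:8](=O)[O:9]1>>C/[CH:2]=[CH:7]/[CH:4]=[CH2:6].O=[S:8]=[O:9]`

One class holds both reactions shown: taken from left to right as drawn, either one is a retro-hetero-Diels-Alder loss of sulfur dioxide from a sultine to a diene.

Both reactions share one skeleton: a six-membered ring of C2, C7, C4, C6, S8 and O9, with a carbon-carbon double bond between C7 and C4 and a further oxygen on S8 outside the ring. The left-hand side of the 3-nitrophenyl member and of the methyl member is one such sultine. The right-hand side of each is two molecules, an open-chain diene and sulfur dioxide. Two bonds break in each reaction, C6-S8 and C2-O9, and the ring is gone. The four carbons C2, C7, C4 and C6 make up the diene chain: C7-C2 rises to a double bond, C6-C4 rises to a double bond, and C4-C7 drops to a single bond. The diene is drawn trans across C7-C2. In the sulfur dioxide, O9-S8 rises to a double bond, and S8 keeps its other oxygen.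

The one change between the members is the group on C2. In the 3-nitrophenyl member, C2 bears a benzene ring with a nitro group at the meta position; in the methyl member, it bears a methyl group. C2 is itself an atom whose bonds change, and the group stands directly on it on both sides: on the left-hand side on the ring carbon bonded to O9, on the right-hand side on the diene carbon at the far end from C6. The nitro group stands further off, on the benzene ring.

The reaction energies compared come from the single level B3LYP-D3(BJ)/def2-SVP, for the gas phase; for both members the reaction energy is taken between the separate, relaxed molecules of the two sides, right-hand side less left-hand side; the four numbers rest on the structures optimised at B3LYP-D3(BJ)/def2-SVP, on which the harmonic frequencies are computed at the same level; a difference of 1.0 kcal/mol or less is too close to call; above that, the lower reaction energy is the more negative or less positive one; each free energy is that of ideal gases at 1 atm and 298.15 K; where one molecule becomes two, vibration is traded for the free motion of a further molecule, and the entropy so gained puts the reaction energy in free energy below the electronic one.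

For the reaction energy in electronic energy the calculation returns 10.4 kcal/mol for the 3-nitrophenyl member and 14.5 kcal/mol for the methyl member; the difference comes to 4.1 kcal/mol, and the lower value belongs to the 3-nitrophenyl member.

In free energy, -6.2 kcal/mol is computed as the reaction energy of the 3-nitrophenyl member, -2.4 kcal/mol as that of the methyl member: the 3-nitrophenyl member is lower in reaction energy by 3.8 kcal/mol.

The difference, the methyl member's reaction energy less the 3-nitrophenyl member's, is what a formal exchange would cost or give: the methyl member's reaction forwards together with the 3-nitrophenyl member's backwards.

From electronic energy to free energy, -16.6 kcal/mol is the shift of the 3-nitrophenyl member's reaction energy and -16.9 kcal/mol that of the methyl member's; with its sign, the difference is +4.1 kcal/mol before and +3.8 kcal/mol after the change, 0.3 kcal/mol apart.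

From 221 reactions of this class 240 pairs were formed and counted: this change of the kind of energy shifts a reaction energy by 16.3 kcal/mol and the difference within a pair by 0.4 kcal/mol, median sizes; in eight pairs out of ten the difference changes by at most 0.7 kcal/mol; 132 pairs can be ranked in electronic energy, and in free energy the ranking is unchanged in 121, reversed in none and lost, as too close, in 11; that count includes this pair.

If a further pair from the class is to be judged, the difference in free energy can be put equal to the one in electronic energy, a rule that is off by 0.7 kcal/mol or less eight times out of ten; the ranking is kept in 121 of 132 ranked pairs; one reaction energy alone shifts by 16.3 kcal/mol in the median, at least double the 0.4 kcal/mol of a difference; the 0.7 kcal/mol reflects how the differences scatter, not how accurate the harmonic treatment is.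

Held against that rule, this pair's difference changes by 0.3 kcal/mol, within the rule's 0.7 kcal/mol; and the 3-nitrophenyl member keeps the lower reaction energy from electronic energy to free energy.

How often such an estimate holds was counted on some computed cases of the class; for further cases it may hold less often.

Oxidised sulfur needs a larger basis than def2-SVP. On the same geometries the more reliable ωB97M-V/def2-TZVP gives electronic reaction energies of +5.5 kcal/mol for the 3-nitrophenyl member and +9.0 kcal/mol for the methyl member.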